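`CO[C:9](=O)[C@:7]1(C)[CH:6]=[CH:8][C:4](c2ccco2)=[CH:5]1>>CO[C:9](=O)[C@@H:5]1[C:7](C)=[CH:6][CH:8]=[C:4]1c1ccco1`

`CO[C:9](=O)[C@@:7]1(C)[CH:6]=[CH:8][C:4](c2cc(F)cc(F)c2)=[CH:5]1>>CO[C:9](=O)[C@H:5]1[C:7](C)=[CH:6][CH:8]=[C:4]1c1cc(F)cc(F)c1`

As drawn, from left to right, either reaction is a [1,5]-sigmatropic shift of an acyl group around a cyclopentadiene ring.

What stays the same in both reactions is the ring and the ester group that travels on it. Each reactant is a cyclopentadiene, a five-membered carbon ring with one saturated atom. In the 2-furyl member and the 3,5-difluorophenyl member alike, the ring runs C7, C6, C8, C4, C5 and back to C7. C7 is the saturated atom, and it bears a methyl group and the methyl ester group, joined through the carbonyl carbon C9; the double bonds as drawn are C6-C8 and C4-C5. In both reactions the C9-C7 bond breaks and the C9-C5 bond forms, so the ester group passes to the neighbouring ring atom C5. In the same step C7-C6 and C4-C8 each rise to a double bond, while C5-C4 and C8-C6 each drop to a single bond. The one group that is changed stands on C4: a furan ring, bonded through its carbon next to the ring oxygen, in the 2-furyl member, and a phenyl ring with two fluorine atoms in the 3,5-difluorophenyl member. C4 is directly bonded to C5, so this group sits next to the atom that gains the ester group, and C5 lies between C4 and C7. Each product is again a cyclopentadiene, with C5 as its saturated atom, bearing hydrogen and the ester group. The methyl group stays on C7, and the changed group stays on C4.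

Either member's barrier starts from the reactant at its lowest located minimum; one set of geometries, from the gas phase, serves both media; every barrier below is an electronic energy at B3LYP-D3(BJ)/def2-SVP; a gap is called only where it is larger than 1.0 kcal/mol.

In the gas phase the calculation gives 27.3 kcal/mol for the 2-furyl member and 26.5 kcal/mol for the 3,5-difluorophenyl member; the gap, 0.8 kcal/mol, is too close to call.

In a conductor-like polarizable continuum model of acetonitrile one finds a barrier of 26.9 kcal/mol for the 2-furyl member and of 25.8 kcal/mol for the 3,5-difluorophenyl member; the gap is 1.1 kcal/mol, and the lower barrier is the 3,5-difluorophenyl member's.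

The 2-furyl member's barrier moves by -0.4 kcal/mol from the gas phase to the conductor-like model of acetonitrile, the 3,5-difluorophenyl member's by -0.7 kcal/mol; taken as the 3,5-difluorophenyl member's barrier less the 2-furyl member's, the gap is -0.8 kcal/mol in the gas phase and -1.1 kcal/mol in the conductor-like model of acetonitrile, a move of 0.3 kcal/mol.

Over 119 counted pairs, made of 98 reactions of this class, the same change of medium moves a barrier by 0.4 kcal/mol in the median and a pair's gap by 0.3 kcal/mol, sizes without sign; eight of ten gaps move by 0.7 kcal/mol or less; 33 of the pairs have a gap that is called in the gas phase: in the conductor-like model of acetonitrile the order is kept in 28 of these, turned round in none and too close to call in 5; the class's count takes in this pair too.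

Where a further pair of the class comes in, the gap in the gas phase carries over to the conductor-like model of acetonitrile as it is, within 0.7 kcal/mol in eight cases of ten; a barrier by itself moves by 0.4 kcal/mol in the median, more than a gap (0.3 kcal/mol) but less than twice as far; what is counted is what the change of medium does to a pair's gap, not the error of the continuum model.

The gap of this pair moves by 0.3 kcal/mol, which lies within the 0.7 kcal/mol that covers eight cases of ten; and an order that cannot be called in the gas phase is called in the conductor-like model of acetonitrile: the lower barrier is the 3,5-difluorophenyl member's.

How often such an estimate holds was counted on some computed cases of the class; for further cases it may hold less often.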